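Which bonds change in `Clc1ccccc1[CH2:6][C:7]Cl>>Clc1ccccc1/[CH:6]=[CH:7]/Cl`, and how far does the barrier of this step depend on the kind of calculation behind it?

Start with the bonds that have to be made and broken: H6-C7 has to form and H6-C6 has to break, while C6-C7 rises to a double bond. The step drawn here, read from left to right, is a 1,2-shift of hydrogen in a singlet carbene.

Take the reactant `Cl[C:7][CH2:6]c1ccccc1Cl` slowly, atom by atom. C7 is the carbene carbon: it carries two bonds, one to chlorine and one to C6, and no hydrogen. C6 is a saturated carbon with four bonds: to C7, to H6, to a second hydrogen that has no label and stays in place, and to a benzene ring. That ring of six carbons bears a chlorine of its own, on the ring carbon next to the one joined to C6. The molecule therefore holds two chlorines, one on the ring and one on C7. The reacting atoms are C6, C7 and H6; the ring, its chlorine and the chlorine on C7 keep all their bonds in this step. H6 passes between two carbons that are bonded to each other, and no third atom takes part in its passage. The link between those carbons stays intact throughout.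

In the product `Cl/[CH:7]=[CH:6]/c1ccccc1Cl`, the new features are the H6-C7 bond and the C6-C7 double bond: C7 now bears chlorine and the former H6, C6 bears its remaining hydrogen and the ring, and the drawing sets the ring and the chlorine on C7 on opposite sides of the double bond. Reactant and product are neutral as drawn and contain the same atoms.

Geometries from B3LYP-D3(BJ)/def2-SVP; on them electronic energies in the gas phase, barriers from the reactant at its lowest located minimum. At B3LYP-D3(BJ)/def2-SVP this step's barrier is 10.0 kcal/mol, at ωB97M-V/def2-TZVP 9.5 kcal/mol: a move by -0.5 kcal/mol. Its class, 117 steps computed alike, has a median of +0.8 kcal/mol for that change, with eight of ten from -0.7 kcal/mol to +2.2 kcal/mol: this step lies inside that span. The barrier at B3LYP-D3(BJ)/def2-SVP with the class's median added came within 1.5 kcal/mol of the barrier at ωB97M-V/def2-TZVP in eight of ten or more of these steps: allow for as much on a next step of the class. For this step the sum is 10.8 kcal/mol and the barrier at ωB97M-V/def2-TZVP 9.5 kcal/mol: 1.3 kcal/mol apart, within the allowance; taken as it is, the barrier at B3LYP-D3(BJ)/def2-SVP misses that at ωB97M-V/def2-TZVP by 0.5 kcal/mol; this step is itself among the 117 steps counted.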